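`O=[C:3]=[CH:8]F.Fc1cc(F)cc([CH:5]=[O:6])c1>>O=[C:3]1[C@H:8](F)[C@H:5](c2cc(F)cc(F)c2)[O:6]1`

`O=[C:3]=[CH:8]C(F)(F)F.Fc1cc(F)cc([CH:5]=[O:6])c1>>O=[C:3]1[C@@H:8](C(F)(F)F)[C@@H:5](c2cc(F)cc(F)c2)[O:6]1`

The two reactions shown share their class: either one, taken from left to right as drawn, is a [2+2] cycloaddition of a ketene with a carbonyl compound to a beta-lactone.

Both reactions have the same aldehyde on the left-hand side, `[O:6]=[CH:5]c1cc(F)cc(F)c1`: a benzene ring with two fluorines, carrying the aldehyde carbon C5, which is double-bonded to oxygen O6. Beside it stands a ketene in each case, with C3 in the middle, double-bonded to its own oxygen and to C8. The fluoro member brings `O=C=CF`, and the trifluoromethyl member brings `O=C=CC(F)(F)F`.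

Each right-hand side is one molecule, a beta-lactone with a four-membered ring: `O=[C:3]1[O:6][C@@H:5](c2cc(F)cc(F)c2)[C@H:8]1F` for the fluoro member and `O=[C:3]1[O:6][C@H:5](c2cc(F)cc(F)c2)[C@@H:8]1C(F)(F)F` for the trifluoromethyl member. Going round that ring, the atoms are C3, C8, C5 and O6, and O6 closes back onto C3. In both reactions the right-hand side has two bonds that the left-hand side lacks, the new bonds C8-C5 and C3-O6. No bond is lost outright. C8-C3 drops to a single bond, and C5-O6 drops to a single bond.

The one group that changes from member to member is the group on C8. In the fluoro member C8 carries a fluorine atom, and in the trifluoromethyl member it carries a carbon bearing three fluorines. On both sides of each reaction that group sits directly on C8, an atom whose bonds change, and in the trifluoromethyl member the three fluorines stand one atom away from C8.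

The four reaction energies are computed at B3LYP-D3(BJ)/def2-SVP for the gas phase; one definition serves both members: right-hand side less left-hand side, taken between the separate, relaxed molecules of the two sides; the structures of reactants and products were optimised once, at B3LYP-D3(BJ)/def2-SVP, and their harmonic frequencies come from that level too; a difference of 1.0 kcal/mol or less is too close to call; above that, the lower reaction energy is the more negative or less positive one; the conditions behind a free energy are an ideal gas at 1 atm for each molecule, and 298.15 K; a product that is one molecule has less free motion than the two reactants had, and only the free energy counts that loss of entropy.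

In electronic energy the fluoro member shows a reaction energy of -39.9 kcal/mol, the trifluoromethyl member one of -27.7 kcal/mol: a difference of 12.2 kcal/mol, and the fluoro member lies lower.

For the reaction energy in free energy the calculation returns -22.9 kcal/mol for the fluoro member and -9.8 kcal/mol for the trifluoromethyl member; the two differ by 13.1 kcal/mol, with the fluoro member the lower.

Run the trifluoromethyl member's reaction forwards and the fluoro member's backwards, on paper: the energy of that exchange is the trifluoromethyl member's reaction energy less the fluoro member's.

The fluoro member's reaction energy shifts by +17.0 kcal/mol between electronic energy and free energy; the trifluoromethyl member's shifts by +17.9 kcal/mol; the difference between the two changes by 0.9 kcal/mol, from +12.2 kcal/mol to +13.1 kcal/mol.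

In this class, where 461 pairs of 357 reactions are counted, by size, reaction energies shift by 18.1 kcal/mol in the median and differences change by 0.3 kcal/mol; eight in ten differences change by no more than 0.7 kcal/mol; ranking is possible in electronic energy for 393 pairs: in free energy the ranking comes out the same in 378, opposite in none, too close to call in 15; this pair was itself counted.

Given a further pair from this class, no correction is applied: the difference in electronic energy is taken over in free energy, and eight times out of ten that misses by 0.7 kcal/mol or less; the lower member stays the lower in 378 of 393 pairs that can be ranked; the 0.3 kcal/mol of a difference compares with 18.1 kcal/mol for a reaction energy on its own: at least double; the counts compare one setting with the other and give no verdict on the harmonic treatment.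

Held against that rule, this pair's difference changes by 0.9 kcal/mol, outside the rule's 0.7 kcal/mol; and the fluoro member keeps the lower reaction energy from electronic energy to free energy.

How often such an estimate holds was counted on some computed cases of the class; for further cases it may hold less often.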